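Notes to self on `C=[N:6][CH2:5][O:9][CH2:2]C>>[O:9]=[CH2:5].C=[N:6][CH2:2]C`. Reading the reactant `C=[N:6][CH2:5][O:9][CH2:2]C` as drawn: N6 is the nitrogen of a methylene imine and carries the methylene carbon C5. C5 is bonded on its other side to the ether oxygen O9. O9 in turn holds C2, the methylene carbon of an ethyl group, so C2 has a methyl neighbour. The products are `[CH2:5]=[O:9]` and `C=[N:6][CH2:2]C`. To get there, C2-N6 forms, C2-O9 breaks and C5-N6 breaks, while C5-O9 rises to a double bond. The reacting atoms C2, N6, C5 and O9 form a ring of four atoms at the transition state. In effect the ethyl group moves from oxygen to nitrogen and the C5-O9 unit departs as the small carbonyl product.

What one would expect from the structures alone, as a forecaster put it. The forecaster reasoned that cleaving C5-N6 alone into charged or radical fragments would cost too much in the gas phase, so the path should go through a single transition state in one continuous stage. It reasoned that the imine nitrogen would have to attack a saturated carbon from within a small ring, so a clean backside push should be out of reach. The forecaster concluded that the breaking C2-O9 bond would run before the forming C2-N6 bond, which should leave a cation-like ethyl fragment at the saddle. The forecaster pictured that saddle past the midpoint, and it expected C5-N6 to be stretched there already. For the height, the forecaster thought of an unassisted neutral four-centre alkyl shift, and it expected the barrier to be that of a difficult pericyclic shift.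

Now the calculation, with conventions up front: unless something else is named, an energy here is an electronic energy at B3LYP-D3(BJ)/def2-SVP in the gas phase, and a barrier is counted from the minimum at the reactant end of the path; bond orders are Wiberg bond orders in the IAO basis.

Walking from the reactant end, the thing to watch is where C2 stands between O9 and N6, and what C5-N6 is doing meanwhile. Just below the top, 25% into the stretch of the path in which the bonds change, the electronic energy at B3LYP-D3(BJ)/def2-SVP in the gas phase stands at 71.0 kcal/mol above the minimum at the reactant end of the path; C2-N6 is 2.17 Å long (bond order 0.31), C2-O9 is 2.12 Å long (0.50), C5-N6 is 1.47 Å long (0.94). Where is the top itself? The transition state comes at 31% of the stretch of the path in which the bonds change. The climb comes out as a barrier of 72.6 kcal/mol in electronic energy above the minimum at the reactant end of the path at B3LYP-D3(BJ)/def2-SVP in the gas phase. A single point on the same geometry shows a barrier of 75.7 kcal/mol in electronic energy above the minimum at the reactant end of the path at ωB97M-V/def2-TZVP//B3LYP-D3(BJ)/def2-SVP in the gas phase. On the height, the blind forecast of 48.0 kcal/mol for the barrier in electronic energy above the minimum at the reactant end of the path at B3LYP-D3(BJ)/def2-SVP in the gas phase came out 24.6 kcal/mol too low. The blind forecast that the transition state would be late does not hold: judged by how far the bond changes have come, the transition state is early.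

Next question: do the bonds change one after the other? For the two bonds at C2, C2-O9 is half changed at 26% of the stretch of the path in which the bonds change, and C2-N6 is half changed at 35% of that stretch. Regarding those two, the blind forecast that C2-O9 would change before C2-N6 along the path has the numbers leaning in its favour: they put C2-O9 ahead, though not by enough on every measure for a firm call. The bond holding the departing carbonyl fragment is another matter: C5-N6 is half changed at 71% of the stretch of the path in which the bonds change. Still nearly intact just below the top, that bond stretches later than the forecaster expected. In sequence, along the path C2-O9 changes before C5-N6, and along the path C2-N6 changes before C5-N6.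

What remains to look at is the product end, where the ethyl group sits on nitrogen and the question is how much still connects C5 to N6. At the close of the stretch, 99% into the stretch of the path in which the bonds change, the electronic energy at B3LYP-D3(BJ)/def2-SVP in the gas phase stands at 13.0 kcal/mol above the minimum at the reactant end of the path; C2-N6 is 1.44 Å long (bond order 1.01), C2-O9 is 2.91 Å long (0.01), C5-N6 is 2.17 Å long (0.20). As for the overall form of the profile, the blind forecast that the path would run in one stage holds: the path runs in one stage.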